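`[CH:1]#[N+:3][S-:2].C[C:9]1=[CH:7]CCCC1=O>>C[C@@:9]12C(=O)CCC[C@@H:7]1[CH:1]=[N:3][S:2]2`

`C[C:1]#[N+:3][S-:2].C[C:9]1=[CH:7]CCCC1=O>>C[C:1]1=[N:3][S:2][C@:9]2(C)C(=O)CCC[C@H:7]12`

Read from left to right, both reactions drawn here are of one class: each is a 1,3-dipolar cycloaddition of a nitrile sulfide to an alkene.

Same in both the hydrogen member and the methyl member: the alkene partner, a six-membered cyclic ketone whose ring double bond is C7-C9. C9 is bonded directly to the carbonyl carbon and carries a methyl group, while C7 carries one hydrogen. The other partner in each case is a nitrile sulfide, a chain of C1, N3 and S2, with a formal plus on N3 and a formal minus on S2. Two bonds form, in both reactions alike: C1-C7 and S2-C9. Neither reaction has a bond drawn as breaking. C7-C9 drops to a single bond, and C1-N3 is drawn triple in the nitrile sulfide and double in the product.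

The one group that is changed sits on C1: a hydrogen in the hydrogen member, a methyl group in the methyl member. C1 is itself a reacting atom, one end of the new bond C1-C7, and the group stays on it in the product. Each product is uncharged and bicyclic: a five-membered ring of one sulfur, one nitrogen and three carbons, fused to the six-membered ketone ring.

The geometries come from B3LYP-D3(BJ)/def2-SVP for both levels; every barrier below is an electronic energy in the gas phase; two barriers that lie 1.0 kcal/mol or less apart count as too close to call; the two barriers have one kind of zero: the separated molecules.

At B3LYP/def2-SVP the barrier is 12.1 kcal/mol for the hydrogen member and 14.3 kcal/mol for the methyl member; the hydrogen member's is the lower by 2.2 kcal/mol.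

At B3LYP-D3(BJ)/def2-SVP, the hydrogen member has a barrier of 2.6 kcal/mol and the methyl member one of 3.1 kcal/mol; the gap, 0.5 kcal/mol, is too close to call.

Between B3LYP/def2-SVP and B3LYP-D3(BJ)/def2-SVP the two barriers move by -9.5 kcal/mol (the hydrogen member) and -11.2 kcal/mol (the methyl member); the gap, the methyl member's barrier less the hydrogen member's, goes from +2.2 kcal/mol to +0.5 kcal/mol: a move of 1.7 kcal/mol.

With 522 pairs of 364 reactions of this class counted, by size, the median move is 9.3 kcal/mol for a barrier and 0.6 kcal/mol for a gap, and eight gaps of ten move by 1.8 kcal/mol or less; counted over the 317 pairs whose gap is called at B3LYP/def2-SVP: the same order at B3LYP-D3(BJ)/def2-SVP in 227, the other order in 8, too close to call in 82; this pair is one of those counted.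

Should a further pair of this class come up, the gap at B3LYP/def2-SVP stands for the gap at B3LYP-D3(BJ)/def2-SVP, give or take 1.8 kcal/mol in eight cases of ten; against a gap's 0.6 kcal/mol, a barrier's own median move is 9.3 kcal/mol: twice as much or more; these numbers are on the change of level alone, not on how true either level is.

This pair's own move of the gap, 1.7 kcal/mol, lies within the 1.8 kcal/mol of eight in ten; and the order that is called at B3LYP/def2-SVP cannot be called at B3LYP-D3(BJ)/def2-SVP.

How often such an estimate holds was counted on some computed cases of the class; for further cases it may hold less often.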